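Read the groups on the reacting atoms from the drawing: `C[C:5](=[O:3])/[CH:2]=[C:4](/c1cccc(C#N)c1)[CH3:7]>>C/[C:5]([OH:3])=[CH:2]/[C:4](c1cccc(C#N)c1)=[CH2:7]`. The step drawn here, read from left to right, is a [1,5] sigmatropic shift of hydrogen from a methyl group, cis to the carbonyl group, to the oxygen of an enone or enal, giving a dienol. In the reactant `C[C:5](=[O:3])/[CH:2]=[C:4](\[CH3:7])c1cccc(C#N)c1`, C5 is the carbonyl carbon: it bears O3 through a double bond, a methyl group of its own, and C2. C2 carries one hydrogen and is double-bonded to C4. C4 bears two groups: the methyl carbon C7, which holds H7, and a phenyl ring with a cyano group meta to C4. The atoms O3, C5, C2, C4 and C7 form one unbranched chain, with H7 on C7 at one end and O3 at the other. The H7-C7 bond breaks and the H7-O3 bond forms. C5-O3 drops to a single bond, and C4-C2 drops to a single bond. C7-C4 rises to a double bond, and C2-C5 rises to a double bond. The product `[CH2:7]=[C:4](/[CH:2]=[C:5](/C)[OH:3])c1cccc(C#N)c1` is a dienol: C5 now bears a hydroxyl group, and C7 is a methylene end on C4. One level throughout, B3LYP-D3(BJ)/def2-SVP, gas phase, geometries and harmonic frequencies included; in this class one molecule passes through the saddle point; each barrier is taken from the reactant at its lowest located minimum. Zero-point energy is what a molecule's vibrations keep at absolute zero; a barrier takes in its change from starting point to saddle point. For this step the calculation gives 26.1 kcal/mol in electronic energy and 23.5 kcal/mol with zero-point energy: its correction is -2.6 kcal/mol. Over 225 counted steps of the class: a median correction of -2.6 kcal/mol, -2.8 kcal/mol to -2.5 kcal/mol for four in five; this step's correction lies inside that range. To estimate a further step of this class, take 2.6 kcal/mol off its electronic barrier and expect to be within 0.2 kcal/mol, as for at least four in five counted steps. Applied here the rule yields 23.5 kcal/mol, the calculation 23.5 kcal/mol; that leaves 0.0 kcal/mol, which is inside the margin.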